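`C=C/[CH:4]=[N+:2](/C)[CH2-:7].C[C:5]#[C:8]c1ncco1`

The ring of reacting atoms at the saddle point has five members, C4, N2, C7, C8 and C5, and they belong to this step: `C=C/[CH:4]=[N+:2](/C)[CH2-:7].C[C:5]#[C:8]c1ncco1>>C=C[C@H:4]1[N:2](C)[CH2:7][C:8](c2ncco2)=[C:5]1C`. As drawn, from left to right, this step is a 1,3-dipolar cycloaddition of an azomethine ylide to an alkyne.

What changes between the two sides of the drawing? In `C=C/[CH:4]=[N+:2](\[CH2-:7])C`, C4 carries the vinyl group and is double-bonded to N2, which bears the positive charge and a methyl group, while C7 is a methylene end with the negative charge. In `C[C:5]#[C:8]c1ncco1`, C5 carries a methyl group, C8 carries the ring of oxygen and nitrogen, and a triple bond joins the two. Two bonds form, C4-C5 and C7-C8. C4-N2 drops to a single bond. In the product `C=C[C@@H:4]1[C:5](C)=[C:8](c2ncco2)[CH2:7][N:2]1C`, C5-C8 is drawn as a double bond, C4 still carries the vinyl group, and the drawing shows no formal charge.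

Where does the geometry of this step come from? The saddle point and the minima on both sides were optimised at B3LYP-D3(BJ)/def2-SVP, and every other level in this text is a single point on those geometries. Unless something else is named, an energy here is an electronic energy at B3LYP-D3(BJ)/def2-SVP in the gas phase and a barrier is counted from the complex of the two partners. Two questions stay open: what does each other level do to the barrier, and what is the barrier at each?

What does M06-2X/6-311+G(d,p) do to it? Going from B3LYP-D3(BJ)/def2-SVP to M06-2X/6-311+G(d,p)//B3LYP-D3(BJ)/def2-SVP, in electronic energy in the gas phase, moves the barrier, counted from the complex of the two partners, by 0.0 kcal/mol: the two values count as about the same.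

And PBE0-D3(BJ)/def2-SVP? Going from B3LYP-D3(BJ)/def2-SVP to PBE0-D3(BJ)/def2-SVP//B3LYP-D3(BJ)/def2-SVP, in electronic energy in the gas phase, lowers the barrier, counted from the complex of the two partners, by 1.4 kcal/mol.

Two levels remain, and their names share one functional on two basis sets. What does ωB97X-D/6-311+G(d,p) do? Going from B3LYP-D3(BJ)/def2-SVP to ωB97X-D/6-311+G(d,p)//B3LYP-D3(BJ)/def2-SVP, in electronic energy in the gas phase, raises the barrier, counted from the complex of the two partners, by 1.3 kcal/mol. And ωB97X-D/def2-TZVP? Going from B3LYP-D3(BJ)/def2-SVP to ωB97X-D/def2-TZVP//B3LYP-D3(BJ)/def2-SVP, in electronic energy in the gas phase, raises the barrier, counted from the complex of the two partners, by 1.9 kcal/mol.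

How high, then, is the barrier itself, with the levels taken in the same order? On the geometries optimised at B3LYP-D3(BJ)/def2-SVP, the saddle point's and those of the minima on both sides, the barrier in electronic energy above the complex of the two partners in the gas phase comes to 7.8 kcal/mol at B3LYP-D3(BJ)/def2-SVP, 7.8 kcal/mol at M06-2X/6-311+G(d,p), 6.4 kcal/mol at PBE0-D3(BJ)/def2-SVP, 9.1 kcal/mol at ωB97X-D/6-311+G(d,p) and 9.7 kcal/mol at ωB97X-D/def2-TZVP.

One question is left for this path: what separates its two ends, level by level? The step comes out with a reaction energy of -70.1 kcal/mol between the minima at the two ends of the path, in electronic energy at B3LYP-D3(BJ)/def2-SVP in the gas phase. Next in the order comes a reaction energy of -72.8 kcal/mol between the minima at the two ends of the path, in electronic energy at M06-2X/6-311+G(d,p)//B3LYP-D3(BJ)/def2-SVP in the gas phase, then a reaction energy of -80.6 kcal/mol between the minima at the two ends of the path, in electronic energy at PBE0-D3(BJ)/def2-SVP//B3LYP-D3(BJ)/def2-SVP in the gas phase. The remaining two single points give a reaction energy of -76.9 kcal/mol between the minima at the two ends of the path, in electronic energy at ωB97X-D/6-311+G(d,p)//B3LYP-D3(BJ)/def2-SVP in the gas phase and a reaction energy of -75.7 kcal/mol between the minima at the two ends of the path, in electronic energy at ωB97X-D/def2-TZVP//B3LYP-D3(BJ)/def2-SVP in the gas phase.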